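Question: for the ring opening `C[N@@+:6]1(NN)[CH-:5][C@@H:8]1O>>C[N:6](NN)/[CH:5]=[CH:8]\O`, how does the barrier move when the energies of the optimised structures are taken again at other levels of theory?

Two bonds carry the step. N6-C8 breaks. C5-C8 rises to a double bond. In the reactant `C[N@@+:6]1(NN)[CH-:5][C@@H:8]1O`, the positively charged N6, the negatively charged C5 and the hydroxyl-bearing C8 are joined to one another; N6 also holds a methyl group and a chain of two further nitrogen atoms. In the product `C[N:6](NN)/[CH:5]=[CH:8]\O`, N6 stays bonded to C5 alone, both formal charges are gone, and C5 and C8 form an alkene whose C8 end keeps the hydroxyl group. At the saddle point the reacting atoms N6, C5 and C8 form a ring of three atoms.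

The saddle point and the minima on both sides of it were optimised at B3LYP-D3(BJ)/def2-SVP, and every other level is a single point on those structures. Three things are open. What does the dispersion term do to the barrier? Which way, and by how much, does each of the two levels with the other basis set move it? How high is the barrier at each level?

A convention comes before any energy: what follows is electronic energy at B3LYP-D3(BJ)/def2-SVP in the gas phase wherever nothing else is named, with each barrier counted from the minimum at the reactant end of the path.

The dispersion term is taken up at the start: at B3LYP-D3(BJ)/def2-SVP, in electronic energy, the D3(BJ) dispersion term moves the barrier, counted from the minimum at the reactant end of the path, by 0.5 kcal/mol, which counts as about the same.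

Then comes the change of level. The calculation shows that going from B3LYP-D3(BJ)/def2-SVP to M06-2X/def2-TZVP//B3LYP-D3(BJ)/def2-SVP, in electronic energy in the gas phase, raises the barrier, counted from the minimum at the reactant end of the path, by 4.7 kcal/mol. It also shows that going from B3LYP-D3(BJ)/def2-SVP to ωB97M-V/def2-TZVP//B3LYP-D3(BJ)/def2-SVP, in electronic energy in the gas phase, raises the barrier, counted from the minimum at the reactant end of the path, by 2.3 kcal/mol.

With the shifts told, the barriers themselves stand side by side: with the saddle point and the minima on both sides kept as optimised at B3LYP-D3(BJ)/def2-SVP, the barrier in electronic energy above the minimum at the reactant end of the path in the gas phase comes to 9.2 kcal/mol at B3LYP-D3(BJ)/def2-SVP, 8.7 kcal/mol at B3LYP/def2-SVP, 13.9 kcal/mol at M06-2X/def2-TZVP and 11.5 kcal/mol at ωB97M-V/def2-TZVP.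

The last question is what the opening of the ring gives back between the two minima. At the geometry's own level the calculation gives a reaction energy of -56.2 kcal/mol in electronic energy between the minima at the two ends of the path at B3LYP-D3(BJ)/def2-SVP in the gas phase. Leaving out the dispersion term gives a reaction energy of -56.8 kcal/mol in electronic energy between the minima at the two ends of the path at B3LYP/def2-SVP//B3LYP-D3(BJ)/def2-SVP in the gas phase. The next single points give a reaction energy of -53.2 kcal/mol in electronic energy between the minima at the two ends of the path at M06-2X/def2-TZVP//B3LYP-D3(BJ)/def2-SVP in the gas phase. The final set gives a reaction energy of -54.3 kcal/mol in electronic energy between the minima at the two ends of the path at ωB97M-V/def2-TZVP//B3LYP-D3(BJ)/def2-SVP in the gas phase.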